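Look at which groups sit on and next to the reacting atoms in this reaction, reading it from left to right: `C[S@:5]([CH2:4][C:9](c1cccc([N+](=O)[O-])c1)=[CH2:1])=[O:3]>>C[S:5][O:3][CH2:1][C:9](c1cccc([N+](=O)[O-])c1)=[CH2:4]`. As drawn, from left to right, this step is a [2,3]-sigmatropic rearrangement of an allylic sulfoxide or selenoxide (the Mislow-Evans type). What does sulfur carry in the reactant? S5 bears a methyl group, the oxygen O3 through a double bond, and the methylene carbon C4, and it is drawn with a defined configuration. What stands next to C4? C4 is joined to C9, an alkene carbon that carries a benzene ring with a nitro group in the meta position. The double bond of C9 runs to C1, a terminal methylene carbon. Which bonds must change on the way to the product? You need one new bond and one broken bond: C1-O3 forms, and C4-S5 breaks. The drawing also asks for changes in the bonds between these atoms: C9-C4 rises to a double bond, C1-C9 drops to a single bond, and S5-O3 drops to a single bond. And what do you find in the product at the atoms that have lost a partner? S5 is drawn with no configuration mark, and C4 is the terminal methylene end of the alkene. What about the saddle point between the two structures? There the reacting atoms C1, C9, C4, S5 and O3 form a ring of five atoms. Every structure stays as optimised in the gas phase; a solvent model changes the energy alone; barriers are told in electronic energy, at B3LYP-D3(BJ)/def2-SVP; a barrier is counted from the reactant at its lowest located minimum. This step has a barrier of 12.7 kcal/mol in the gas phase and one of 14.3 kcal/mol in a conductor-like polarizable continuum model of toluene; that makes a shift of +1.6 kcal/mol. In the class as counted, 157 steps, the barrier shifts by a median of +1.5 kcal/mol, in eight of ten steps by +1.0 kcal/mol to +1.8 kcal/mol; this step is one of the counted; it lies within that span. For a further step that belongs to this class, its barrier in the gas phase plus 1.5 kcal/mol stands for the one in the conductor-like model of toluene, plus or minus 0.5 kcal/mol, the farthest that the span runs from its median; what the margin covers is the shift's spread among the counted steps, not a model's error. Worked through for this step, 12.7 kcal/mol plus 1.5 kcal/mol equals 14.2 kcal/mol; computed in the conductor-like model of toluene, the barrier is 14.3 kcal/mol, and that leaves 0.1 kcal/mol, inside the margin; with nothing added the gap would be 1.6 kcal/mol. With the geometries unchanged, a better level, ωB97M-V/def2-TZVP, gives this step a gas-phase barrier of 25.2 kcal/mol.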